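At the reactant end of the path there are two partners, and the drawn structures are where the reading begins: `CC[C:6]#[N+:1][N-:8]C.CCO[C:9]#[CH:3]>>CCO[c:9]1[n:8](C)[n:1][c:6](CC)[cH:3]1`. In `CC[C:6]#[N+:1][N-:8]C`, C6 carries the ethyl group and is bonded to N1, and N1 is bonded to N8, which carries the methyl group. N1 bears the formal positive charge and N8 the formal negative charge. In `CCO[C:9]#[CH:3]`, a triple bond joins C9, which carries the ethoxy group, to C3, which carries one hydrogen.

As drawn, from left to right, this step is a 1,3-dipolar cycloaddition of a nitrile imine to an alkyne.

The drawn product, `CCO[c:9]1[n:8](C)[n:1][c:6](CC)[cH:3]1`, holds a ring of five atoms. Its members, going round, are C9, N8, N1, C6 and C3, with the ethoxy group still on C9, the methyl group on N8 and the ethyl group on C6. Two new bonds close it, C6-C3 and N8-C9, and each joins an atom of one partner to an atom of the other. The remaining ring bonds, N1-N8, C6-N1 and C3-C9, link atoms that are bonded already in the reactants. Every atom of both partners appears in the product.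

To follow the path, two conventions are needed. Here the level is B3LYP-D3(BJ)/def2-SVP in the gas phase, energies are told in electronic energy and a barrier is measured from the complex of the two partners, save where something else is named. The bond orders are of Wiberg's kind, in the IAO basis.

The atoms to look at are C6 and C3 in one pair, N8 and C9 in the other. 2% of the way along the stretch of the path in which the bonds change, the electronic energy at B3LYP-D3(BJ)/def2-SVP in the gas phase lies 8.2 kcal/mol above the complex of the two partners; C6-C3 measures 2.71 Å (bond order 0.06), N8-C9 measures 2.57 Å (0.07).

Where does the transition state lie on this stretch? 21% of the stretch of the path in which the bonds change lies before the transition state. How high does it stand? The calculation gives a barrier that comes to 10.1 kcal/mol above the complex of the two partners, in electronic energy at B3LYP-D3(BJ)/def2-SVP in the gas phase. Beside that stands a barrier that comes to 10.9 kcal/mol above the complex of the two partners, in electronic energy at ωB97M-V/def2-TZVP//B3LYP-D3(BJ)/def2-SVP in the gas phase.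

And how far have the two forming bonds come at that saddle point? The two forming bonds have made 14% of their change in bond order at the transition state, on average: by that measure (under 40% early, over 60% late) it is early; where it lies on the way, in per cent of the stretch, is another measure. The path runs in one stage.

Turn again to C6-C3 and N8-C9, toward the close of the stretch. 98% of the way along the stretch of the path in which the bonds change, the electronic energy at B3LYP-D3(BJ)/def2-SVP in the gas phase lies 88.8 kcal/mol below the complex of the two partners; C6-C3 measures 1.50 Å (bond order 1.22), N8-C9 measures 1.40 Å (1.16). From the point at 98% of that stretch the energy has 24.0 kcal/mol yet to fall to the minimum at the product end of the path. The whole step has a reaction energy that comes to -112.8 kcal/mol between the minima at the two ends of the path, in electronic energy at B3LYP-D3(BJ)/def2-SVP in the gas phase.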